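`[N-:2]=[N+:1]=[O:6].C[Si](C)(C)O[CH:9]=[CH2:5]>>C[Si](C)(C)O[C@@H:9]1[O:6][N:1]=[N:2][CH2:5]1`

`[N-:2]=[N+:1]=[O:6].CC(C)C[CH:9]=[CH2:5]>>CC(C)C[C@H:9]1[O:6][N:1]=[N:2][CH2:5]1`

One class holds both reactions shown: taken from left to right as drawn, either one is a 1,3-dipolar cycloaddition of nitrous oxide to an alkene.

Single change between the two: the group on C9, trimethylsiloxy in the trimethylsiloxy member, isobutyl in the isobutyl member. Left-hand side of each: two separate molecules, nitrous oxide, with its atoms in the line N2, N1, O6 and formal charges on N2 and N1, and an alkene with its double bond between C9 and C5. Right-hand side of each: one molecule with no formal charges, holding a ring of five atoms that runs O6, N1, N2, C5, C9 and back to O6. Bond bookkeeping, the same for both members: the right-hand side has O6-C9 and N2-C5, two new bonds that the left-hand side lacks. O6-N1 drops to a single bond. C9-C5 drops to a single bond. No link between two atoms is gone outright. On the left the group is bonded straight to C9, one of the two alkene carbons, so it stands on an atom whose bonds change. On the right it stands on C9 again, now the ring carbon bonded to O6, with C5 as its neighbour. The trimethylsiloxy member joins C9 through the group's oxygen, the isobutyl member through the group's methylene carbon.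

The four numbers rest on the structures optimised at B3LYP-D3(BJ)/def2-SVP; the four reaction energies are electronic energies, computed for the gas phase; lower means more negative or less positive, and a lower member is named only where the two differ by more than 1.0 kcal/mol; a reaction energy is, for both members, the difference between the separate, relaxed molecules of the two sides, left-hand side subtracted from right-hand side.

At M06-2X/def2-TZVP the trimethylsiloxy member shows a reaction energy of -15.2 kcal/mol, the isobutyl member one of -11.7 kcal/mol: a difference of 3.5 kcal/mol, and the trimethylsiloxy member lies lower.

At ωB97M-V/def2-TZVP, -17.5 kcal/mol is computed as the reaction energy of the trimethylsiloxy member, -13.5 kcal/mol as that of the isobutyl member, so that the trimethylsiloxy member lies 4.0 kcal/mol lower.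

Subtracting the trimethylsiloxy member's reaction energy from the isobutyl member's gives the energy of a formal exchange: the isobutyl member's reaction forwards, the trimethylsiloxy member's backwards.

Between M06-2X/def2-TZVP and ωB97M-V/def2-TZVP the shifts in reaction energy are -2.3 kcal/mol for the trimethylsiloxy member, -1.8 kcal/mol for the isobutyl member: the difference goes from +3.5 kcal/mol to +4.0 kcal/mol, a change of 0.5 kcal/mol.

For 107 pairs from 124 reactions of the class, the median shift of a reaction energy is 2.4 kcal/mol in size, the median change of a difference 0.2 kcal/mol; eight in ten differences change by 0.4 kcal/mol or less; 69 pairs can be ranked at M06-2X/def2-TZVP, and at ωB97M-V/def2-TZVP the ranking is unchanged in 67, reversed in none and lost, as too close, in 2; that count includes this pair.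

For one more pair from the class, take the difference at ωB97M-V/def2-TZVP to be its value at M06-2X/def2-TZVP: within 0.4 kcal/mol of that value eight times out of ten; the lower member stays the lower in 67 of 69 pairs that can be ranked; for a single reaction energy the median shift is 2.4 kcal/mol, two times the difference's 0.2 kcal/mol or more; agreement between the two settings is counted; the accuracy of either level is a separate matter.

This pair's own difference changes by 0.5 kcal/mol between the two settings, outside the rule's 0.4 kcal/mol; and the trimethylsiloxy member keeps the lower reaction energy from M06-2X/def2-TZVP to ωB97M-V/def2-TZVP.

How often such an estimate holds was counted on some computed cases of the class; for further cases it may hold less often.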